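The reactant `CCC[C:3]1([S@@:1](C)=[O:9])CC[CH2:8]1` is built on a four-membered carbon ring. Its C3 bears a propyl chain and a sulfinyl group, whose sulfur S1 holds a methyl group and a double bond to O9 and is a stereocentre as drawn. Next to C3 in the ring stands C8, a methylene carbon, and H8 is one of its two hydrogens. As drawn, the step is `CCC[C:3]1([S@@:1](C)=[O:9])CC[CH2:8]1>>CCC[C:3]1=[CH:8]CC1.C[S:1][OH:9]`.

As drawn, from left to right, this step is a sulfoxide syn elimination.

Which bonds change, and between which atoms? H8 passes from C8 to O9: the H8-C8 bond breaks and the H8-O9 bond forms. The C3-S1 bond breaks as well. The C8-C3 bond rises to a double bond, and the S1-O9 bond drops to a single bond.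

What comes out? One product, `CCC[C:3]1=[CH:8]CC1`, is a cyclobutene with the propyl chain on its double-bond carbon C3 and a single hydrogen on C8. The other, `C[S:1][OH:9]`, is methanesulfenic acid: S1 is bound to the methyl group and to O9, which carries the former H8.

The structures are the gas-phase ones throughout, and a solvent model is laid on them in single-point calculations; the barriers told here are electronic energies, all at B3LYP-D3(BJ)/def2-SVP; each barrier stands above the reactant at its lowest located minimum. In the gas phase this step's barrier is 26.8 kcal/mol; in a conductor-like polarizable continuum model of toluene it is 28.0 kcal/mol: a change of +1.2 kcal/mol. Taking the 127 counted steps of the class together, the same change of medium shifts the barrier by +1.1 kcal/mol in the median, and by +0.4 kcal/mol to +1.6 kcal/mol in eight of ten; this step does not belong to those counted and lies within that span. Should a further step of the class come up, the barrier in the conductor-like model of toluene is estimated as the one in the gas phase plus 1.1 kcal/mol; the margin on that is 0.7 kcal/mol, the farthest that the span runs from its median; the margin takes up the spread of the shift: how near a continuum model comes to a real solvent is another matter; the margin of this class is larger than half of its median shift (0.7 kcal/mol against 1.1 kcal/mol): in eight of ten counted steps the barrier shifts the same way, by +0.4 kcal/mol at one end and +1.6 kcal/mol at the other, so the class gives the direction and not the size. On the present step 26.8 kcal/mol plus 1.1 kcal/mol comes out at 27.9 kcal/mol; the barrier computed in the conductor-like model of toluene is 28.0 kcal/mol, a distance of 0.1 kcal/mol, inside the margin; had nothing been added, 1.2 kcal/mol would lie between the two. This step's gas-phase barrier is better taken from ωB97M-V/def2-TZVP, which on the same geometries gives 39.7 kcal/mol.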